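`C1CC1[N+:4](=[CH2:8])[O-:6].COC(OC)[C:2]#[CH:9]`

A cyclopropyl group sits on N4, the nitrogen that links the two reacting atoms of the nitrone, the methylene end C8 and the oxygen O6. On the alkyne, C9 is the terminal carbon and carries hydrogen, while C2 carries a carbon with two methoxy groups and one hydrogen. The reaction as drawn is `C1CC1[N+:4](=[CH2:8])[O-:6].COC(OC)[C:2]#[CH:9]>>COC(OC)[C:2]1=[CH:9][O:6][N:4](C2CC2)[CH2:8]1`. As drawn, from left to right, this step is a 1,3-dipolar cycloaddition of a nitrone to an alkyne.

Two bonds form, C8-C2 and O6-C9. Each joins an end of the nitrone unit to a carbon of the triple bond: the methylene carbon goes to the substituted alkyne carbon, and the oxygen goes to the terminal one. The product holds a ring of five atoms: C2, C9, O6, N4 and C8. In the nitrone, N4 bears a formal positive charge and O6 a formal negative one; the product as drawn has no formal charges. C8-N4 drops to a single bond, and C2-C9, triple in the alkyne, is a double bond in the ring. The cyclopropyl group stays on N4, and the carbon with its two methoxy groups stays on C2, now a ring atom; both groups lie outside the new ring.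

The setting, unless another is named: electronic energy, B3LYP-D3(BJ)/def2-SVP, the gas phase, with a barrier measured from the complex of the two partners. Bond orders are Wiberg bond orders in the IAO basis. The distances to look at are C8-C2 and O6-C9. 25% into the stretch of the path in which the bonds change, the electronic energy at B3LYP-D3(BJ)/def2-SVP in the gas phase stands at 10.6 kcal/mol above the complex of the two partners; C8-C2 is 2.45 Å long (bond order 0.13), O6-C9 is 2.30 Å long (0.15).

Where does the transition state lie? The transition state comes at 44% of the stretch of the path in which the bonds change. What does the climb to it cost? The calculation gives a 13.5 kcal/mol barrier above the complex of the two partners, in electronic energy at B3LYP-D3(BJ)/def2-SVP in the gas phase. Beside it stands a 17.3 kcal/mol barrier above the complex of the two partners, in electronic energy at ωB97M-V/def2-TZVP//B3LYP-D3(BJ)/def2-SVP in the gas phase. How far have the bond changes come at the transition state? Judged by how far the bond changes have come at the transition state, 31% on average (under 40% early, over 60% late), the transition state is early; the per cent of the stretch says where it lies on the way, which is another measure. Along the path the bonds change in one stage.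

The pairs to look at again are C8 with C2 and O6 with C9. 49% into the stretch of the path in which the bonds change, the electronic energy at B3LYP-D3(BJ)/def2-SVP in the gas phase stands at 13.1 kcal/mol above the complex of the two partners; C8-C2 is 2.13 Å long (bond order 0.40), O6-C9 is 2.04 Å long (0.39). At 49% of that stretch the path is not yet at its end: the energy there lies 57.2 kcal/mol above the minimum at the product end of the path. The step has a reaction energy that comes to -44.1 kcal/mol between the minima at the two ends of the path, in electronic energy at B3LYP-D3(BJ)/def2-SVP in the gas phase.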